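Which bonds change in the step `C=CC[N+:1](=[CH2:8])[O-:2].CN(C)[C:3]#[C:7]C>>C=CC[N:1]1[CH2:8][C:3](N(C)C)=[C:7](C)[O:2]1`, and what barrier does the calculation give for it? As drawn, from left to right, this step is a 1,3-dipolar cycloaddition of a nitrone to an alkyne. Two bonds have to be made, C8-C3 and O2-C7; C8-N1 drops to a single bond, and the triple bond C3-C7 gives way to a double bond. The nitrone `C=CC[N+:1](=[CH2:8])[O-:2]` brings three atoms: the methylene carbon C8, doubly bonded to N1; N1 itself, which carries the positive charge and an allyl group; and O2, which carries the negative charge. The alkyne `C[C:7]#[C:3]N(C)C` brings two atoms: C3, which bears the dimethylamino group, and C7, which bears the methyl group. The product `C=CC[N:1]1[CH2:8][C:3](N(C)C)=[C:7](C)[O:2]1` holds a new five-membered ring made up of N1, C8, C3, C7 and O2. In it N1 bears no charge and has three single bonds, to the allyl group, C8 and O2, and O2 bears no charge and is bonded to C7. Geometries from B3LYP-D3(BJ)/def2-SVP; on them electronic energies in the gas phase, barriers from the complex of the two partners. This step's barrier is 17.5 kcal/mol at B3LYP-D3(BJ)/def2-SVP and 19.4 kcal/mol at B3LYP-D3(BJ)/def2-TZVP: it moves by +1.9 kcal/mol. In its class, 55 steps computed alike, the same change comes to +1.9 kcal/mol in the median and to between +1.3 kcal/mol and +2.7 kcal/mol in eight of ten: this step lies inside that span. The B3LYP-D3(BJ)/def2-TZVP barrier of a next step computed alike is estimated from its B3LYP-D3(BJ)/def2-SVP barrier by adding the class's median, and 0.8 kcal/mol is the allowance: for eight of ten or more of the counted steps the allowance was enough. With no median added, this step's two barriers, 17.5 kcal/mol and 19.4 kcal/mol, are 1.9 kcal/mol apart; after the median is added the sum, 19.4 kcal/mol, stands 0.0 kcal/mol away, within the allowance. This step is itself among the 55 steps counted.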